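Question: what does "the barrier" mean for the rearrangement of `[CH2:9]=[CH:7][O:8][C@@H:2]([CH:4]=[CH2:1])C(F)(F)F` to `O=CCC/C=C/C(F)(F)F`, and how does the quoted value depend on the kind of energy, the starting point and the level?

Read the structures as drawn. C2 carries the trifluoromethyl group, the ether oxygen O8 and the vinyl group C4-C1. O8 bears a second vinyl group, C7-C9. C9-C1 forms and O8-C2 breaks. C7-O8 rises to a double bond and C2-C4 rises to a double bond, while C9-C7 drops to a single bond and C4-C1 drops to a single bond. The six reacting atoms form a ring in the transition state, here in the boat shape.

The forecaster reasoned that the trifluoromethyl group on C2 would hinder the loosening of the bond to oxygen. It expected the boat shape to cost further energy on top of that. The forecaster argued that the new carbonyl group should make the product side much the more stable, and it expected the trifluoromethyl group to change this only slightly.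

An energy is now needed, and its convention comes with it: unless something else is named, an energy here is an electronic energy at M06-2X/def2-TZVP on geometries from B3LYP-D3(BJ)/def2-SVP in the gas phase, and a barrier is counted from the reactant at its lowest located minimum. At this level the calculation gives a 39.0 kcal/mol barrier. On the height, the forecast of 36.0 kcal/mol for the barrier came out 3.0 kcal/mol too low. On the energy of the whole step, the blind forecast of -18.0 kcal/mol for the reaction energy between the separate, relaxed molecules of the two sides at M06-2X/def2-TZVP came out 0.5 kcal/mol too low, which counts as a hit.

Zero-point energy is the vibrational energy that a molecule keeps even at absolute zero. At this level, going from electronic energy to electronic energy with zero-point energy lowers the barrier by 1.3 kcal/mol. Enthalpy adds the thermal energy of translation, rotation and vibration. Here going from electronic energy to enthalpy lowers the barrier by 1.7 kcal/mol. Free energy further includes the entropy, with every vibration treated as a harmonic oscillator. The calculation gives a 38.7 kcal/mol barrier in free energy (harmonic, 1 atm) above the reactant at its lowest located minimum at M06-2X/def2-TZVP//B3LYP-D3(BJ)/def2-SVP in the gas phase.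

The second choice is the starting point. Counted along the path itself, the calculation gives a 39.0 kcal/mol barrier in electronic energy above the minimum at the reactant end of the path at M06-2X/def2-TZVP//B3LYP-D3(BJ)/def2-SVP in the gas phase.

The third choice is the level of theory on the same geometry. Side by side, the same saddle point gives a barrier in electronic energy above the reactant at its lowest located minimum of 30.8 kcal/mol at B3LYP-D3(BJ)/def2-SVP, 29.6 kcal/mol at B3LYP-D3(BJ)/def2-TZVP, 39.0 kcal/mol at ωB97M-V/def2-SVP and 39.0 kcal/mol at M06-2X/def2-TZVP.

The surroundings of the molecule are a further choice. For one of them, going from the gas phase to a conductor-like polarizable continuum model of toluene at B3LYP-D3(BJ)/def2-SVP moves the barrier by 0.9 kcal/mol, which counts as about the same. For the other, going from the gas phase to a conductor-like polarizable continuum model of acetonitrile at B3LYP-D3(BJ)/def2-SVP lowers the barrier by 1.7 kcal/mol.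

Two refinements of the free energy remain. In the treatment after Grimme the entropy of each vibration is a blend of a harmonic oscillator's and a free rotor's, and the softer the vibration, the more of the rotor goes into it; zero-point energy and enthalpy stay harmonic. The standard state fixes the concentration or pressure to which the free energy refers. With both choices made, the calculation gives a 38.3 kcal/mol barrier in free energy (low modes after Grimme, 1 M) above the reactant at its lowest located minimum at M06-2X/def2-TZVP//B3LYP-D3(BJ)/def2-SVP in the gas phase.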